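`CCC=[C:9]=[O:1].CO[C:6](C)=[C:8]=O`

The methoxy and methyl groups both sit directly on C6, the end carbon of the ketene `CO[C:6](C)=[C:8]=O`, and C6 carries no hydrogen. Beside it stands C8, the central carbon of this ketene, which bears a doubly bonded oxygen and no other substituent. In the second ketene, `CCC=[C:9]=[O:1]`, the reacting atoms are C9, the central carbon, and O1, its oxygen. Neither of these two atoms bears a substituent. The ethyl group lies one atom away from C9, on the end carbon, and that end carbon also carries one hydrogen. As drawn, then, one ketene has two groups and no hydrogen at its end carbon, and the other has one group and one hydrogen there.

The two molecules react through different parts of their ketene units. The new bond C6-C9 forms between the end carbon of the methoxy-bearing ketene and the central carbon of the ethyl-bearing one. The new bond C8-O1 forms between the central carbon of the methoxy-bearing ketene and the oxygen of the ethyl-bearing one. In the same step, C6-C8 drops to a single bond and C9-O1 drops to a single bond.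

The product `CC/C=[C:9]1/[O:1][C:8](=O)[C@:6]1(C)OC` contains a four-membered ring of three carbons and one oxygen. Going round this ring, C6 is joined to C8, C8 to O1, O1 to C9, and C9 back to C6. Both the methoxy and the methyl group remain on C6, which is a drawn stereocentre in the ring. C8 keeps its doubly bonded oxygen as the lactone carbonyl group. C9 carries a double bond to the carbon outside the ring, and the ethyl group and the hydrogen stay on that outer carbon.

A card of this reaction's class is counted over 30 reactions that we have computed ourselves, each with a path that joins its two ends; each is, as drawn, a [2+2] cycloaddition of two ketenes to a 4-alkylidene beta-lactone (the diketene type); all of them pair ketene or a monosubstituted ketene with a disubstituted ketene, come from parent structures in which the group on the end carbon of one ketene and the second group, beside methyl, on the end carbon of the other are varied, and have 11 to 14 non-hydrogen atoms in all. A barrier counts from the separated molecules; all energies are electronic, at ωB97M-V/def2-TZVP//B3LYP-D3(BJ)/def2-SVP in the gas phase. Eight of ten barriers of the card lie between 10.9 kcal/mol and 21.1 kcal/mol; the median is 16.6 kcal/mol. Tried on its own members, each left out in turn, the median of the others misses the calculated barrier by 3.7 kcal/mol on the mean; 33% of these estimates lie within two kcal/mol. This reaction's own estimate, made without it, is 16.6 kcal/mol. Its calculated barrier is 16.7 kcal/mol. Among the card's barriers this one lies inside the span that holds eight of ten. The estimate is 0.1 kcal/mol too low; this miss is smaller than the card's mean error, 3.7 kcal/mol. At the saddle point, for C6-C9 eight of ten of the card's reactions have 1.65 Å to 2.11 Å, the card estimates 1.90 Å, and the calculation gives 2.11 Å; for C8-O1 eight of ten of the card's reactions have 2.09 Å to 2.48 Å, the card estimates 2.41 Å, and the calculation gives 2.20 Å. By how far its bonds have changed, this is an early transition state.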